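Read the groups straight off the drawing: `C[C@@H:2]1[CH2:1][C:8](=O)[N:7]1C>>C[CH:2]=[CH2:1].C[N:7]=[C:8]=O`. As drawn, from left to right, this step is a [2+2] cycloreversion of a beta-lactam to an alkene and an isocyanate. The reactant `C[C@@H:2]1[CH2:1][C:8](=O)[N:7]1C` is a cyclic amide whose ring holds four atoms: C1, C2, N7 and C8. C1 is a methylene carbon, with two hydrogens and no other group on it. C2 carries one hydrogen and a methyl group, and it is the one stereocentre in the drawing. N7 carries a methyl group, and the ring nitrogen has no hydrogen on it. C8 is the carbonyl carbon of the amide, with its oxygen on it as a double bond, and it stands between C1 and N7. The methyl group on C2, the methyl group on N7 and the oxygen on C8 all stay attached to the same atoms from left to right.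

Two ring bonds break. C1-C8 breaks, which parts the methylene carbon from the carbonyl carbon. C2-N7 breaks, which parts the methyl-bearing ring carbon from the nitrogen. The other two ring bonds stay in place as links between their atoms: C1-C2 rises to a double bond, and N7-C8 rises to a double bond. The ring is gone, and two open-chain molecules stand in its place. One is the alkene `[CH2:1]=[CH:2]C`, with its new double bond between the methylene end C1 and C2, which keeps its hydrogen and its methyl group. The other is the isocyanate `C[N:7]=[C:8]=O`, where the new double bond to N7 gives C8 a double bond on each side, one to nitrogen and one to oxygen.

Both barriers count from the reactant at its lowest located minimum, at B3LYP-D3(BJ)/def2-SVP in the gas phase, with geometries and harmonic frequencies of that level; in this class one molecule passes through the saddle point. Zero-point energy is what a molecule's vibrations keep at absolute zero; a barrier takes in its change from starting point to saddle point. The barrier goes from 55.0 kcal/mol in electronic energy to 51.7 kcal/mol with zero-point energy: by -3.3 kcal/mol. 43 reactions counted for the class: a median correction of -3.3 kcal/mol, four in five between -3.5 kcal/mol and -2.5 kcal/mol. A margin of 0.8 kcal/mol around the electronic barrier less 3.3 kcal/mol took in at least four in five of these reactions: keep it for a further reaction. Here: 51.7 kcal/mol with the median correction, 51.7 kcal/mol by the calculation: 0.0 kcal/mol apart, inside the margin.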